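What does it take to slide the two multiply bonded atoms of a cyano group into the bond between an acyl carbon and its hydroxyl oxygen? Let us draw it out. On the left of the board we have acetic acid, `C[C:7](=O)[OH:1]`, and cyanamide, `N[C:3]#[N:5]`; on the right one molecule, `C[C:7](=O)/[C:3](N)=[N:5]\[OH:1]`.

We read the changes off the drawings. C7 is the carbonyl carbon of the acid; it carries a methyl group, the carbonyl oxygen and the hydroxyl oxygen O1. C3 is the cyano carbon, with an amino group on one side and N5 on the other. In the product C7 is bonded to C3, and O1, keeping its hydrogen, is bonded to N5. So C7-C3 forms, O1-N5 forms, and C7-O1 breaks. Four atoms, C7, C3, N5 and O1, make up the reacting ring at the saddle point.

That leaves us with questions. How long are the three bonds in that four-membered ring? Which of them has changed furthest?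

For the geometry, the calculation gives lengths of 1.66 Å for C7-C3 and 1.97 Å for O1-N5 and 1.68 Å for C7-O1 at the transition state.

To compare the bonds we need a common measure: bond orders are Wiberg bond orders in the IAO basis and charges are IAO charges, at B3LYP-D3(BJ)/def2-SVP on the data set's geometries. On that measure, C7-C3 has made 71% of its change in bond order at the transition state, while O1-N5 has made 44% of its change in bond order. The breaking bond comes next: C7-O1 has made 46% of its change in bond order. We can set them in pairs. C7-C3 is further along than O1-N5 at the transition state, and C7-O1 and O1-N5 are about equally far along at the transition state. For the saddle point as a whole, the three forming and breaking bonds have made 54% of their change in bond order on average at the transition state, and the transition state is central.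

Where does the charge sit in the ring? On the acid's two atoms the calculation finds a charge of 0.44 e on C7 at the transition state and a charge of -0.48 e on O1. On the cyano group's two atoms it finds a charge of 0.20 e on C3 and a charge of -0.16 e on N5.

Now we can ask how high this ring stands. A word on conventions before any energy goes on the board: what follows is electronic energy at B3LYP-D3/TZVP in the gas phase wherever nothing else is named, with each barrier counted from the separate reactants, each as the data set optimised it on its own. The saddle point and the energies, at B3LYP-D3/TZVP, come from the RGD1 data set, which assigned the saddle point to this reaction with a trained classifier and reports no path followed from it at a DFT level; ours, on the data set's geometries, are the bond orders and charges, at B3LYP-D3(BJ)/def2-SVP.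

For the climb the calculation gives a barrier in electronic energy at B3LYP-D3/TZVP in the gas phase (above the separate reactants, each as the data set optimised it on its own) that comes to 76.7 kcal/mol. How do the two sides of the board compare? The calculation gives a reaction energy of 27.7 kcal/mol in electronic energy at B3LYP-D3/TZVP in the gas phase (between the molecules of the two sides, each as the data set optimised it on its own). And the way back, with the product giving up the acid and cyanamide again? For that direction the calculation gives a 49.0 kcal/mol reverse barrier in electronic energy at B3LYP-D3/TZVP in the gas phase (above the product as the data set optimised it on its own). A second calculation, at the more reliable ωB97M-V/def2-TZVP//B3LYP-D3(BJ)/def2-SVP and with each molecule at its lowest located minimum, gives this step a forward barrier of 87.8 kcal/mol.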